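I start with the drawing: `[CH2:3]=[O+:7][O-:6].CCC1([OH:8])CCCC1>>CCC1([O:8][CH2:3][O:7][OH:6])CCCC1`. I sort the atoms by molecule: partner A is `[CH2:3]=[O+:7][O-:6]`, which bears C3, O6 and O7, and partner B is `CCC1([OH:8])CCCC1`, which bears H8 and O8. Partner B has a five-membered carbon ring. One ring carbon carries an ethyl group and the oxygen O8. O8 carries H8. In partner A, C3 is a methylene end, double-bonded to O7. O7 has a formal plus charge. Its neighbour O6 has a formal minus charge.

As drawn, from left to right, this step is an addition of the O-H bond of a single water or alcohol molecule across a carbonyl oxide, computed in the gas phase.

Now I list the changes. C3-O8 forms. O6-H8 forms. O8-H8 breaks. C3-O7 drops to a single bond. Two bonds form and one breaks, and I go on with that list. What stays open? Does everything happen in a single passage, or does an intermediate lie between the two sides? Where does H8 stand at the saddle point?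

I take the path itself. The path has a single stage. The saddle point has a single imaginary frequency of 260i cm-1. The optimised structure has 2.00 Å for C3-O8 and 1.59 Å for O6-H8 and 1.03 Å for O8-H8 at the transition state. So H8 is still attached to O8 in the drawing's sense, and I need a measure of progress. The charges are IAO charges and the bond orders are of Wiberg's kind, in the IAO basis, at B3LYP-D3(BJ)/def2-SVP.

How far has each bond come? C3-O8 has covered 33% of the way to its product bond order at the transition state. O6-H8 has covered 14% of the way to its product bond order. O8-H8 has covered 14% of the way to its product bond order. On average the three forming and breaking bonds stand at 20% of their change in bond order, and this is an early transition state. Do the two bonds at H8 move as a pair? Along the path O6-H8 and O8-H8 change together.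

Which partner gives electrons? Partner B has given up 0.11 e of charge at the transition state, and partner A has taken up 0.11 e of charge at the transition state. I check the frontier orbitals on the same question: the gap from the HOMO of partner A to the LUMO of partner B at B3LYP-D3(BJ)/def2-SVP, 7.8 eV, is larger than the gap from the HOMO of partner B to the LUMO of partner A at B3LYP-D3(BJ)/def2-SVP, 4.7 eV.

Energies come next. The level is PBE0-D3(BJ)/def2-TZVP//B3LYP-D3(BJ)/def2-SVP in the gas phase, the energies are given in electronic energy and a barrier is counted from the separated molecules, unless something else is named. What does it cost to bend each partner into shape? The electronic distortion energy of partner A at B3LYP-D3(BJ)/def2-SVP in the gas phase, 12.5 kcal/mol, is larger than that of partner B, 5.5 kcal/mol. And what do the bent partners get back from each other? Between them the calculation finds an electronic interaction energy of -27.6 kcal/mol between the two distorted partners at the transition state at B3LYP-D3(BJ)/def2-SVP in the gas phase.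

Now I ask how high the barrier is. The step has a -5.6 kcal/mol barrier in electronic energy above the separated molecules at PBE0-D3(BJ)/def2-TZVP//B3LYP-D3(BJ)/def2-SVP in the gas phase. Beside it stands a 4.3 kcal/mol barrier in electronic energy above the complex of the two partners at PBE0-D3(BJ)/def2-TZVP//B3LYP-D3(BJ)/def2-SVP in the gas phase.

The separated molecules first bind to a complex that lies 9.9 kcal/mol below them; the saddle point lies above that complex and below the separated molecules: hence the minus sign.

Where does the step end? Its end point comes with a reaction energy that comes to -51.6 kcal/mol in electronic energy between the separate, relaxed molecules of the two sides at PBE0-D3(BJ)/def2-TZVP//B3LYP-D3(BJ)/def2-SVP in the gas phase.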